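The bonds to be made and broken are read by setting the labelled atoms of the two sides side by side: `C[SiH:2](C)[O:5]/[C:4](C(F)(F)F)=[CH:6]\[C:1](c1ccco1)=[O:8]>>C[SiH:2](C)[O:8]/[C:1](c1ccco1)=[CH:6]\[C:4](C(F)(F)F)=[O:5]`. As drawn, from left to right, this step is a 1,5-shift of a silyl group between the two oxygens of a silyl enol ether of a 1,3-dicarbonyl compound. One bond forms, O8-Si2, and one breaks, O5-Si2; the other four bonds that change stay between the same atoms and differ in order. In the reactant `C[SiH:2](C)[O:5]/[C:4](=[CH:6]\[C:1](=[O:8])c1ccco1)C(F)(F)F`, Si2 bears two methyl groups and one hydrogen, and its fourth bond runs to O5. O5 is joined by a single bond to C4, which also bears a trifluoromethyl group and stands in a double bond to C6. C6 carries one hydrogen and is linked by a single bond to C1. C1 is a ketone carbon: it holds O8 in a double bond and carries a furan ring, attached through the ring carbon next to the ring oxygen. The furan ring has five atoms, and none of them carries a label. The reacting atoms form an open chain of five, O5, C4, C6, C1 and O8, with silicon on the O5 end. Along this chain, C1-C6 rises to a double bond and C4-O5 rises to a double bond, while O8-C1 drops to a single bond and C6-C4 drops to a single bond. In the product `C[SiH:2](C)[O:8]/[C:1](=[CH:6]\[C:4](=[O:5])C(F)(F)F)c1ccco1`, silicon stands on O8 with its two methyl groups and its hydrogen; C1 now bears O8 by a single bond, the furan ring and a double bond to C6; C4 is now a ketone carbon, with O5 and the trifluoromethyl group. Barriers from the reactant at its lowest located minimum, in electronic energy, in the gas phase, on geometries optimised at B3LYP-D3(BJ)/def2-SVP. From B3LYP-D3(BJ)/def2-SVP to B3LYP-D3(BJ)/def2-TZVP this step's barrier goes from 8.6 kcal/mol to 9.5 kcal/mol: by +0.9 kcal/mol. Eight of ten of the 100 steps of its class computed alike show a move between +0.2 kcal/mol and +1.4 kcal/mol, with a median of +0.7 kcal/mol: this step lies inside that span. In eight of ten or more of these steps the class's median, added to the barrier at B3LYP-D3(BJ)/def2-SVP, gave the barrier at B3LYP-D3(BJ)/def2-TZVP to within 0.7 kcal/mol: on a next step of the class computed alike allow for that much. This step's own sum, 9.3 kcal/mol, misses its barrier at B3LYP-D3(BJ)/def2-TZVP by 0.2 kcal/mol: within the allowance; taken as it is, the barrier at B3LYP-D3(BJ)/def2-SVP misses that at B3LYP-D3(BJ)/def2-TZVP by 0.9 kcal/mol; this step is itself among the 100 steps counted.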